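Let us start with what the drawing tells us. The diene `CO[C:5]1=[CH:6]C[CH:4]=[CH:8]1` is a five-membered carbon ring that carries a methoxy group on C5, and C5 sits between C6 and C8. The ends of the diene unit are C6 and C4, and the ring's own methylene group joins these two ends. The alkene `[CH2:1]=[C:7](C#N)C#N` has a bare methylene end, C1, and a carbon C7 that bears both cyano groups.

Now we follow the bonds. C6-C1 forms and C4-C7 forms, so a bicyclic product `CO[C:5]1=[CH:8][C@@H:4]2C[C@H:6]1[CH2:1][C:7]2(C#N)C#N` results, with the methoxy group still on C5. C6-C5 drops to a single bond, C8-C4 drops to a single bond, C1-C7 drops to a single bond, and C5-C8 rises to a double bond. At the saddle point the reacting atoms make up a ring of six atoms.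

How high is the barrier of this step? And from which starting point do we count it, with two molecules coming in? Before we write any number on the board we fix a convention: energies are given in electronic energy at ωB97M-V/def2-TZVP//B3LYP-D3(BJ)/def2-SVP in the gas phase, unless something else is named, and a barrier is counted from the separated molecules.

On that footing the saddle point stands at a 1.8 kcal/mol barrier in electronic energy above the separated molecules at ωB97M-V/def2-TZVP//B3LYP-D3(BJ)/def2-SVP in the gas phase.

Is there a second place to count from? With the other zero we have a 6.5 kcal/mol barrier in electronic energy above the complex of the two partners at ωB97M-V/def2-TZVP//B3LYP-D3(BJ)/def2-SVP in the gas phase.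

How far apart are the two zeros at the level that produced the geometries? There, counted from the complex of the two partners the barrier in electronic energy at B3LYP-D3(BJ)/def2-SVP in the gas phase is 8.6 kcal/mol higher than counted from the separated molecules. One caution: in a basis of this size each partner borrows the other's basis functions once the two are close, which lowers the complex and the transition state by a few kcal/mol against the separated molecules (basis-set superposition).

What do the other levels say on these same geometries? Side by side, keeping the structures of the saddle point and of the minima on both sides as B3LYP-D3(BJ)/def2-SVP gave them, the barrier in electronic energy above the separated molecules in the gas phase is -5.2 kcal/mol at B3LYP-D3(BJ)/def2-SVP, -7.0 kcal/mol at PBE0-D3(BJ)/def2-SVP, 1.5 kcal/mol at ωB97X-D/def2-TZVP and 1.8 kcal/mol at ωB97M-V/def2-TZVP.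

As shifts against the geometry's own level, set against B3LYP-D3(BJ)/def2-SVP, PBE0-D3(BJ)/def2-SVP//B3LYP-D3(BJ)/def2-SVP lowers the barrier, counted from the separated molecules, by 1.8 kcal/mol, both in electronic energy in the gas phase. In turn, set against B3LYP-D3(BJ)/def2-SVP, ωB97X-D/def2-TZVP//B3LYP-D3(BJ)/def2-SVP raises the barrier, counted from the separated molecules, by 6.7 kcal/mol, both in electronic energy in the gas phase.

What does a surrounding medium do to the count? For acetonitrile, going from the gas phase to the SMD (solvation model based on density) continuum model of acetonitrile at B3LYP-D3(BJ)/def2-SVP, in electronic energy, lowers the barrier, counted from the separated molecules, by 1.7 kcal/mol. For toluene, going from the gas phase to the SMD (solvation model based on density) continuum model of toluene at B3LYP-D3(BJ)/def2-SVP, in electronic energy, moves the barrier, counted from the separated molecules, by 0.4 kcal/mol, which counts as about the same.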